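Which groups sit on the reacting atoms? The methoxy member is drawn as `COC(=O)[N-:5][N+:2](C)=[CH2:7].c1cc([C:4]#[CH:3])co1>>COC(=O)[N:5]1[N:2](C)[CH2:7][CH:3]=[C:4]1c1ccoc1`. Its dipole has a methylene end, C7, double-bonded to the positive nitrogen N2, which also carries a methyl group. The negative nitrogen N5 is bonded to N2 and carries a carbonyl group, and that carbonyl bears the methoxy group. On the alkyne, C3 is the terminal carbon with its hydrogen, and C4 carries the furan ring. Two bonds form, C7-C3 and N5-C4. C7-N2 drops to a single bond, C3-C4 drops from a triple to a double bond, and the formal charges on N2 and N5 are gone in the drawn product. The drawn product has a five-membered ring.

What is changed, and where? The partner dipole is `C[N+:2](=[CH2:7])[N-:5]C(=O)C(F)(F)F`, with a trifluoromethyl group in the place of the methoxy group; the alkyne `C#Cc1ccoc1` stays the same. The changed group stands on the carbonyl carbon, and that carbon is bonded to N5. The group itself sits not on a reacting atom but on a neighbour of one.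

What should this do to the barrier? The forecaster reasoned that the controlling interaction would be the empty orbital of the dipole with the filled orbital of the alkyne. A trifluoromethyl group would withdraw strongly through the bonds, while a methoxy group would donate its lone pair into the carbonyl. The forecaster concluded that the trifluoromethyl dipole should be the better electrophile at C7 and should reach the transition state more easily. The forecaster judged that this effect should stay limited, since the group would act one atom removed from N5.

Unless something else is named, an energy here is an electronic energy at ωB97M-V/def2-TZVP on geometries from B3LYP-D3(BJ)/def2-SVP in the gas phase and a barrier is counted from the separated molecules. The order of the two members: the blind forecast that the trifluoromethyl member would have the lower barrier does not hold: the barrier in electronic energy above the separated molecules at ωB97M-V/def2-TZVP//B3LYP-D3(BJ)/def2-SVP in the gas phase for the trifluoromethyl member, 10.0 kcal/mol, is higher than that for the methoxy member, 8.9 kcal/mol. The blind forecast of 1.5 kcal/mol for the gap by which the trifluoromethyl member would lie below the other, both barriers taken in electronic energy above the separated molecules at ωB97M-V/def2-TZVP//B3LYP-D3(BJ)/def2-SVP in the gas phase, came out 2.6 kcal/mol too large. From the methoxy member to the trifluoromethyl member, the barrier in electronic energy above the separated molecules at ωB97M-V/def2-TZVP//B3LYP-D3(BJ)/def2-SVP in the gas phase of the trifluoromethyl member lies 1.1 kcal/mol above that of the methoxy member.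

What happens at each transition state? The bond orders are of Wiberg's kind, in the IAO basis and the charges are IAO charges, at B3LYP-D3(BJ)/def2-SVP. N5-C4 forms at the nitrogen that carries the changed carbonyl, and C7-C3 forms at the other end of the dipole. At the transition state of the methoxy member, C7-C3 is further along than N5-C4, and C7-C3 is further along than N5-C4 at the transition state of the trifluoromethyl member. As for the position on the path, the transition state is early in both members. The two members are about the same in the mean share of their change in bond order that the two forming bonds have made, the charge on N5 and the charge on C3, all at the transition state.

How evenly do the two bonds change? The synchronicity at the transition state of the trifluoromethyl member, 0.36, is smaller than that at the transition state of the methoxy member, 0.54.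

What does C4 carry, the alkyne carbon that meets N5? The charge on C4 at the transition state of the methoxy member, -0.01 e, is more negative than that at the transition state of the trifluoromethyl member, 0.02 e.

Where does the step end? Both members close the ring drawn above, with the carbonyl group on N5. The reaction energy in electronic energy between the separate, relaxed molecules of the two sides at ωB97M-V/def2-TZVP//B3LYP-D3(BJ)/def2-SVP in the gas phase for the trifluoromethyl member, -58.0 kcal/mol, is higher than that for the methoxy member, -60.8 kcal/mol.

And the barriers at the level that gave the geometries? The barrier in electronic energy above the separated molecules at B3LYP-D3(BJ)/def2-SVP in the gas phase for the methoxy member, 2.8 kcal/mol, and that for the trifluoromethyl member, 2.5 kcal/mol, are about the same.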